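`CC(=O)[C:5](=[CH2:6])[CH2:9][S:8][C:3]#[N:2]>>CC(=O)[C:5]([CH2:6][N:2]=[C:3]=[S:8])=[CH2:9]`

`COC(=O)C[C:5](=[CH2:6])[CH2:9][S:8][C:3]#[N:2]>>COC(=O)C[C:5]([CH2:6][N:2]=[C:3]=[S:8])=[CH2:9]`

One class holds both reactions shown: taken from left to right as drawn, either one is a [3,3]-sigmatropic rearrangement of an allylic cyanate or thiocyanate to an isocyanate or isothiocyanate.

One group separates the two structures: on C5 the acetyl member carries an acetyl group and the (methoxycarbonyl)methyl member a (methoxycarbonyl)methyl group. In the acetyl member the group's carbonyl carbon is bonded directly to C5; in the (methoxycarbonyl)methyl member a methylene carbon stands between C5 and the ester group. The left-hand side of each reaction is an allylic thiocyanate, with C9 bonded to S8 and a cyano group, made up of C3 and N2, on the sulfur. The right-hand side is an allylic isothiocyanate, with N2 bonded to C6 and S8 as the terminal atom of the chain. In both reactions the right-hand side has the new bond N2-C6, and S8-C9 is gone. C5-C6 drops to a single bond, C9-C5 rises to a double bond, C3-S8 rises to a double bond, and N2-C3 drops to a double bond. The changed group stands on C5 on both sides: on an atom whose bonds to C6 and C9 change, and next to the carbon atoms of the bonds that form and break.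

The same structures, optimised at B3LYP-D3(BJ)/def2-SVP, are used for both kinds of energy, and the harmonic frequencies come from that level; both reaction energies are defined alike: the difference between the reactant and the product, each at its lowest located minimum, with the left-hand side subtracted; the four reaction energies are computed at B3LYP-D3(BJ)/def2-SVP for the gas phase; lower means more negative or less positive, and a lower member is named only where the two differ by more than 1.0 kcal/mol; the conditions behind a free energy are an ideal gas at 1 atm for each molecule, and 298.15 K.

The acetyl member has a reaction energy of -11.6 kcal/mol in electronic energy, the (methoxycarbonyl)methyl member one of -11.7 kcal/mol: too close to call, the difference being 0.1 kcal/mol.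

In free energy the reaction energy of the acetyl member is -11.5 kcal/mol and that of the (methoxycarbonyl)methyl member -9.9 kcal/mol, so that the acetyl member lies 1.6 kcal/mol lower.

The difference, the (methoxycarbonyl)methyl member's reaction energy less the acetyl member's, is what a formal exchange would cost or give: the (methoxycarbonyl)methyl member's reaction forwards together with the acetyl member's backwards.

As the kind of energy changes, the acetyl member's reaction energy shifts by +0.1 kcal/mol, the (methoxycarbonyl)methyl member's by +1.8 kcal/mol; that takes the difference from -0.1 kcal/mol to +1.6 kcal/mol: a change of 1.7 kcal/mol.

Within the class (205 counted pairs from 147 reactions), a reaction energy shifts by 0.6 kcal/mol in the median, a difference by 0.7 kcal/mol (sizes only); eight in ten differences change by 1.3 kcal/mol at most; ranking is possible in electronic energy for 151 pairs: in free energy the ranking comes out the same in 121, opposite in none, too close to call in 30; the pairs counted for the class include this pair.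

Given a further pair from this class, the difference in electronic energy is kept as the estimate in free energy, with 1.3 kcal/mol either way covering eight cases out of ten; in 121 of the 151 ranked pairs the lower member stays the same; single reaction energies are shifted no more than differences in this class: 0.6 kcal/mol against 0.7 kcal/mol in the median; the counts compare one setting with the other and give no verdict on the harmonic treatment.

Carried over unchanged, this pair's difference would be off by 1.7 kcal/mol, outside the 1.3 kcal/mol allowed; the call is too close in electronic energy; in free energy the lower reaction energy belongs to the acetyl member.

How often such an estimate holds was counted on some computed cases of the class; for further cases it may hold less often.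

The electronic reaction energies are better taken from ωB97M-V/def2-TZVP, which on the same geometries gives -3.3 kcal/mol for the acetyl member and -4.0 kcal/mol for the (methoxycarbonyl)methyl member.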